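Shown `C(CCc1c(n(c2[n:1]cncc2c1O)-c1ccccc1)=O)C.C[CH2:3][Br:4]>>c1(n(-c2ccccc2)c2[n+:1]([CH2:3]C)cncc2c(O)c1CCCC)=O.[Br-:4]`, the forecaster thought that two neutral partners would have to separate charge. In kind, the step is a substitution of halide by the ring nitrogen of a pyridine-type heteroarene.

What can be read from the drawing alone? N1 is a ring nitrogen of the bicyclic substrate, and C3 is the methylene carbon of the bromoethane, bonded to Br4. N1-C3 forms and C3-Br4 breaks. In the product, N1 bears the ethyl group and a formal positive charge, and Br4 is bromide.

What would help that separation of charge? The forecaster reasoned that only the attraction between the partners and the polarisability of the large bicyclic system would help. Which features should weigh on the barrier? The forecaster argued that N1 would be a poor base, with the second ring nitrogen and the carbonyl system pulling on it. It reasoned that the phenyl group would stand near the line of attack, though its twist should clear part of the space. The methyl group on C3 should add some cost too. The forecaster thought the conjugated system could spread some positive charge, and it judged bromide a good leaving group. The forecaster judged the costs to outweigh the help. For the transition state the forecaster pictured a strongly stretched C3-Br4 and a well developed N1-C3 bond.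

What must be known before any of this can be judged? The height of the barrier comes next. The neural network potential OrbMol v2 yielded the coordinates and energies. Throughout, the measure is gas-phase electronic energy, from the complex of the two partners, save where noted. The computation yields a barrier of 41.6 kcal/mol. The blind forecast of 35.0 kcal/mol for the barrier proved 6.6 kcal/mol too low. The path was traced from one initial conformer.

Now the bonds and the charge. GFN2-xTB yielded both the charges and the Wiberg bond orders. The saddle point shows an N1-C3 bond order of 0.45 at the saddle and a C3-Br4 bond order of 0.40. And the charge on each partner? The substrate has given up charge at the saddle point, and the bromoethane has taken up charge at the saddle point.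

What is the yardstick for C3-Br4? The reactant side supplies C3-Br4 at 1.96 Å at the path's reactant end. Set against that, the optimised saddle point has C3-Br4 measuring 2.62 Å at the saddle; the forecast of 2.56 Å for C3-Br4 proved 0.06 Å too short.

The same question goes to the new bond, and the product side supplies N1-C3 at 1.49 Å at the product end. The saddle point itself has an N1-C3 separation of 1.89 Å in the transition structure. The guess of 2.00 Å for N1-C3 ended up 0.11 Å too long. The potential was fitted to ωB97M-V in def2-TZVPD.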